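`C[C:7]1=[N:1][CH:3](C)[C:5]1=O`

Both reactants are four-membered rings built from C7, N1, C3 and C5. C7 carries a methyl group and a double bond to N1, C5 is a carbonyl carbon, and C3 is the saturated ring atom between N1 and C5. The two members differ only at C3: in `CC1=NC(C)C1=O` it bears one hydrogen and a methyl group, in `CC1=NCC1=O` two hydrogens. The varied group therefore sits directly on an atom that gives up a bond. In the drawn reaction, `C[C:7]1=[N:1][CH:3](C)[C:5]1=O>>C[C:7](/[N:1]=[CH:3]\C)=[C:5]=O`, C3-C5 breaks and the ring opens. C7-C5 rises to a double bond, C7-N1 drops to a single bond, and C3-N1 rises to a double bond, which leaves a ketene end at C5 and an imine end at C3, as in `C/C=N\C(C)=C=O` and `C=NC(C)=C=O`.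

From the structures alone, the forecaster reasoned that C3 would become partly trigonal and electron-deficient as its bond to C5 stretches. It reasoned that an alkyl group on such a carbon should stabilise it by donating electron density. The forecaster argued that the methyl group should also lift the energy of the closed ring, and that this extra energy would be released on opening. The forecaster expected the methyl member to have the lower barrier, by a clear margin.

For the energies, what follows is electronic energy at ωB97M-V/def2-TZVP on geometries from B3LYP-D3(BJ)/def2-SVP in the gas phase wherever nothing else is named, with each barrier counted from the minimum at the reactant end of the path. On the order of the two barriers: the blind forecast that the methyl member would have the lower barrier does not hold: the barrier in electronic energy above the minimum at the reactant end of the path at ωB97M-V/def2-TZVP//B3LYP-D3(BJ)/def2-SVP in the gas phase for the methyl member, 40.6 kcal/mol, is higher than that for the hydrogen member, 34.9 kcal/mol. Set side by side, the barrier in electronic energy above the minimum at the reactant end of the path at ωB97M-V/def2-TZVP//B3LYP-D3(BJ)/def2-SVP in the gas phase of the methyl member lies 5.7 kcal/mol above that of the hydrogen member. The blind forecast of 2.0 kcal/mol for the gap by which the methyl member would lie below the other, both barriers taken in electronic energy above the minimum at the reactant end of the path at ωB97M-V/def2-TZVP//B3LYP-D3(BJ)/def2-SVP in the gas phase, came out 7.7 kcal/mol too large.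

The group stands on C3. The bond to ask about is C3-C5, and by bond order is meant the Wiberg bond order in the IAO basis, at B3LYP-D3(BJ)/def2-SVP. In the calculation, C3-C5 stands at 63% of its change in bond order at the transition state of the methyl member, and the transition state of the methyl member is late. For the other ring, C3-C5 stands at 58% of its change in bond order at the transition state of the hydrogen member, and the transition state of the hydrogen member is central. As for where the step ends, the reaction energy in electronic energy between the minima at the two ends of the path at ωB97M-V/def2-TZVP//B3LYP-D3(BJ)/def2-SVP in the gas phase for the hydrogen member, 9.3 kcal/mol, and that for the methyl member, 8.6 kcal/mol, are about the same. At the level of the geometries themselves, the methyl member has a barrier of 35.0 kcal/mol in electronic energy above the minimum at the reactant end of the path at B3LYP-D3(BJ)/def2-SVP in the gas phase for the methyl member. The hydrogen member shows a barrier of 29.9 kcal/mol in electronic energy above the minimum at the reactant end of the path at B3LYP-D3(BJ)/def2-SVP in the gas phase for the hydrogen member.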